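Two methyl groups, an amino group and an isocyanate group all sit on one carbon in the reactant, and that carbon carries no hydrogen: `C[C:5](C)([N:3]=[C:8]=O)[NH2:7]>>C[C:5](C)=[N:3][C:8](=O)[NH2:7]`. Sorted by what happens to the bonds, this step stands with steps that start from one molecule, from a public data set, recomputed at one level, in which likewise a carbon-nitrogen bond forms, a carbon-nitrogen bond breaks, a carbon-nitrogen single bond becomes a double bond and a carbon-nitrogen double bond becomes a single bond. In the steps of one class the same bonds change and the same ones share an atom; the members have at most 10 non-hydrogen atoms.

The reactant is a single molecule, and its centre is C5, with four single bonds: two to methyl carbons, one to N7 of the amino group and one to N3 of the isocyanate group. N3 is double-bonded to C8, and C8 carries a second double bond, to oxygen. N7 bears two hydrogens. N7 and C8 share no bond in the reactant; they are linked through C5 and N3. In this step N7 changes its partner from C5 to C8: the bond N7-C8 forms and C5-N7 breaks. N3-C8 drops to a single bond, and C5-N3 rises to a double bond. At the saddle point N3, C5, N7 and C8 form a ring of four atoms. The product is a urea with an imine at one nitrogen: C5 bears its two methyl groups and the double bond to N3, and C8 bears the oxygen, N3 and the amino group.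

The two barriers are taken from the minimum at the reactant end of the path; one level serves throughout, B3LYP-D3(BJ)/def2-SVP in the gas phase, for geometries and harmonic frequencies too; in this class one molecule passes through the saddle point. No vibration is ever at rest; what all of them keep at absolute zero is the zero-point energy, and its change enters the barrier. This step's barrier goes from 40.4 kcal/mol in electronic energy to 38.9 kcal/mol with zero-point energy: by -1.5 kcal/mol. Four in five of 99 counted steps of the class show a correction from -2.5 kcal/mol to -0.8 kcal/mol, median -1.6 kcal/mol; this step's correction lies inside that range. An estimate for a further step of the class: its electronic barrier with 1.6 kcal/mol taken off, give or take 0.9 kcal/mol; at least four counted steps in five bear that out. 40.4 kcal/mol less 1.6 kcal/mol leaves 38.8 kcal/mol; computed: 38.9 kcal/mol; the gap, 0.1 kcal/mol, lies inside the margin.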